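The forecaster could see the structures, the bonds that change, the level, the medium and the question. It could not see a single number of the calculation. I begin from the same place, with the drawing: `CC(C)O[C:3](/[CH:7]=[N:6]/C)=[CH:2]/[O:9][C:8](C)=O>>CC(C)O/[C:3](=[CH:7]/[N:6](C)[C:8](C)=O)[CH:2]=[O:9]`. The step drawn here, read from left to right, is a 1,5-shift of an acyl group from oxygen to nitrogen.

What can I read off it? On the left, O9 carries the acetyl group through C8. O9 sits on C2. C2 is double-bonded to C3. C3 bears the isopropoxy group and C7. C7 is double-bonded to N6, and N6 bears a methyl group. On the right, C8 sits on N6. So N6-C8 forms and O9-C8 breaks. C2-O9 rises to a double bond. C7-C3 rises to a double bond. N6-C7 drops to a single bond. C3-C2 drops to a single bond. I commit to that bookkeeping.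

Now the forecaster's road. The forecaster pictured C8, O9, C2, C3, C7 and N6 as one cyclic array. It reasoned that the nitrogen lone pair would attack C8 and that O9 would depart. The forecaster judged the amide and aldehyde on the right to be a strong driving force. It argued that both partial bonds should be fairly developed at once, and that the transition state should be central. The forecaster thought the nitrogen must approach from a distance. It expected O9-C8 to stretch only partway from a normal ester length. So N6-C8 should be the longer of the two partial bonds. The forecaster reasoned that a nucleophilic nitrogen and a conjugated enol ether should ease the climb.

I turn to the calculation. The energy comes in here. Unless something else is named, an energy here is an electronic energy at ωB97M-V/def2-TZVP on geometries from B3LYP-D3(BJ)/def2-SVP in the gas phase, and a barrier is counted from the minimum at the reactant end of the path. What does the climb cost? On the geometries optimised at B3LYP-D3(BJ)/def2-SVP, the saddle point's and those of the minima on both sides, the barrier in electronic energy above the minimum at the reactant end of the path in the gas phase comes to 10.0 kcal/mol at B3LYP-D3(BJ)/def2-SVP, 12.4 kcal/mol at M06-2X/6-311+G(d,p), 13.2 kcal/mol at M06-2X/6-31G(d), 13.1 kcal/mol at M06-2X/def2-TZVP and 12.6 kcal/mol at ωB97M-V/def2-TZVP. The blind forecast of 24.0 kcal/mol for the barrier in electronic energy above the minimum at the reactant end of the path at ωB97M-V/def2-TZVP//B3LYP-D3(BJ)/def2-SVP in the gas phase was 11.4 kcal/mol too high. And the balance between the two ends? The path carries a reaction energy in electronic energy between the minima at the two ends of the path at ωB97M-V/def2-TZVP//B3LYP-D3(BJ)/def2-SVP in the gas phase that comes to -5.2 kcal/mol. The path runs in one stage.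

Next the geometry, one bond at a time. I begin with the new bond, and I note N6-C8 measuring 1.40 Å at the product end of the path. Then I note N6-C8 measuring 1.83 Å at the transition state. The forecast of 1.95 Å for N6-C8 was 0.12 Å too long, which counts as a hit. Now the bond that goes. The optimised reactant gives O9-C8 measuring 1.38 Å at the reactant end of the path. Then comes O9-C8 measuring 1.55 Å at the transition state. The forecast of 1.85 Å for O9-C8 was 0.30 Å too long.

Now the electrons. The bond orders are of Wiberg's kind, in the IAO basis and the charges are IAO charges, at B3LYP-D3(BJ)/def2-SVP. For the bonds that form and break, I get an N6-C8 bond order of 0.47 at the transition state and an O9-C8 bond order of 0.68. Around C2 I read a C2-O9 bond order of 1.23 and a C3-C2 bond order of 1.51. Around C7 I read an N6-C7 bond order of 1.65 and a C7-C3 bond order of 1.19.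

I take charges in pairs, each atom beside itself. I set a charge of -0.27 e on N6 at the reactant end of the path beside a charge of -0.17 e on N6 at the transition state. Then I set a charge of -0.32 e on O9 at the reactant end of the path beside a charge of -0.36 e on O9 at the transition state.

How much of the change is done? N6-C8 has covered 42% of the way to its product bond order. And the other bond? O9-C8 has covered 32% of the way to its product bond order. On average the two forming and breaking bonds stand at 37% of their change in bond order. One further index completes the set: I get a synchronicity of 0.86 at the transition state.

Now the look of the transition state. The blind forecast that the transition state would be central does not hold: this is an early transition state.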